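Student: How high is the barrier for closing `C[c:2]1[cH:9][cH:5][c:3](O)[nH]1` to the bicyclic isomer `CC12C=CC1(O)N2`, and what does the transition state look like?

Tutor: Let us begin as a forecaster did who had only the two drawings to go on. The forecaster thought at once of a valence isomerization of a flat five-membered ring into a bridged isomer. It reasoned that the four carbons C2, C9, C5 and C3 would behave as a diene closing on itself, with the nitrogen as a one-atom bridge that would dictate the sense of rotation. The forecaster held that a thermal closure of that sense would have no easy allowed route. The forecaster expected the cost to come from giving up the delocalization of the ring and from bending the two bridgehead carbons until their orbitals could overlap. The forecaster argued that the hydroxyl group on C3 and the methyl group on C2 would ease the closure somewhat. The forecaster concluded that the climb would stay beyond thermal reach. It reasoned further that the product would lie high above the reactant, so the transition state should look like the product. The forecaster therefore expected the new bond to be shortened a good way toward its final length at the saddle point.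

Now read the drawings yourself. In the labelled reaction `C[c:2]1[nH][c:3](O)[cH:5][cH:9]1>>C[C:2]12N[C:3]1(O)[CH:5]=[CH:9]2` the nitrogen is bonded to both C2 and C3. When C3-C2 forms, these three atoms make a three-membered ring. The same new bond joins C2, C9, C5 and C3 into a four-membered ring. C2 carries the methyl group and C3 the hydroxyl group, and both become bridgeheads. The product is drawn with its one double bond between C5 and C9.

Next comes what the calculation gives, starting with geometry. The path runs in one stage. At the saddle point the calculation finds a C3-C2 distance of 1.85 Å at the transition state, to be set beside a C3-C2 distance of 1.48 Å at the product end of the path. A word on terms is needed here: by bond order is meant the Wiberg bond order in the IAO basis, by charge the IAO charge, at B3LYP-D3(BJ)/def2-SVP. For the new bond the calculation gives a bond order of 0.43 for C3-C2 at the transition state, and C3-C2 stands at 41% of its change in bond order. Around the carbon chain it gives a bond order of 1.00 for C3-C5, a bond order of 1.56 for C5-C9 and a bond order of 1.24 for C2-C9. The charges tell how the two bridgeheads differ. On the hydroxyl-bearing carbon the calculation puts 0.26 e on C3 at the reactant end of the path and 0.43 e on C3 at the transition state. On the methyl-bearing carbon it puts 0.05 e on C2 at the reactant end of the path and -0.03 e on C2 at the transition state.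

With the geometry settled, your question about the height can be taken up. As a convention, what follows is electronic energy at ωB97M-V/def2-TZVP on geometries from B3LYP-D3(BJ)/def2-SVP in the gas phase wherever nothing else is named, with each barrier counted from the minimum at the reactant end of the path. According to the calculation, the same saddle point gives a barrier in electronic energy above the minimum at the reactant end of the path in the gas phase of 98.8 kcal/mol at B3LYP-D3(BJ)/def2-SVP, 96.7 kcal/mol at M06-2X/def2-TZVP and 95.8 kcal/mol at ωB97M-V/def2-TZVP. For the whole step the calculation gives a reaction energy of 73.1 kcal/mol in electronic energy between the minima at the two ends of the path at ωB97M-V/def2-TZVP//B3LYP-D3(BJ)/def2-SVP in the gas phase.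

That leaves the guesses, one at a time. On the height of the climb, the blind forecast of 72.0 kcal/mol for the barrier in electronic energy above the minimum at the reactant end of the path at ωB97M-V/def2-TZVP//B3LYP-D3(BJ)/def2-SVP in the gas phase came out 23.8 kcal/mol too low. On the length of the new bond, the blind forecast of 1.85 Å for C3-C2 at the transition state came out exactly right, which counts as a hit. On the place of the saddle point along the path, the blind forecast that the transition state would be late does not hold: the transition state is central.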